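Notes to self on `C[N:6](/[N:9]=[CH:7]/N)[CH2:8]C>>C[CH3:8].C/[N:6]=[N:9]/[C-:7]=[NH2+]`. Start with what sits where in `C[N:6](/[N:9]=[CH:7]/N)[CH2:8]C`. N6 is an amine nitrogen with three substituents: a methyl group, the ethyl group through its methylene carbon C8, and the imine nitrogen N9. N9 is doubly bonded to C7, and C7 carries an amino group and the hydrogen H7. The reacting atoms N6, N9 and C7 are consecutive along the chain, with C8 hanging on one end of it and H7 on the other.

Now the products. Ethane, `C[CH3:8]`, contains C8 and H7, so the bond C8-N6 breaks, the bond C7-H7 breaks, and the new bond C8-H7 forms. What remains is `C/[N:6]=[N:9]/[C-:7]=[NH2+]`. As drawn, N6-N9 rises to a double bond, C7-N9 drops to a single bond, the bond from C7 to the amino nitrogen becomes double, C7 is left with a formal negative charge and that nitrogen, still with both its hydrogens, has a formal positive charge. One molecule goes in, two come out, and the second fragment is drawn with separated charges.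

Bookkeeping on method: the saddle point and the minima on both sides were optimised at B3LYP-D3(BJ)/def2-SVP, and the remaining levels are single points on those geometries.

Questions I want answered. How high is the barrier for handing H7 over to C8 while the ethyl group leaves N6? How far does that number differ between the levels? What does the dispersion term do to it?

Convention for everything below: energies are given in electronic energy at B3LYP-D3(BJ)/def2-SVP in the gas phase, unless something else is named, and a barrier is counted from the minimum at the reactant end of the path.

Now the shifts. On the dispersion term, at B3LYP-D3(BJ)/def2-SVP, in electronic energy, the D3(BJ) dispersion term moves the barrier, counted from the minimum at the reactant end of the path, by 0.2 kcal/mol, which counts as about the same. Then come the two remaining single-point levels. As for M06-2X/def2-TZVP, set against B3LYP-D3(BJ)/def2-SVP, M06-2X/def2-TZVP//B3LYP-D3(BJ)/def2-SVP raises the barrier, counted from the minimum at the reactant end of the path, by 10.5 kcal/mol, both in electronic energy in the gas phase. As for ωB97M-V/def2-TZVP, set against B3LYP-D3(BJ)/def2-SVP, ωB97M-V/def2-TZVP//B3LYP-D3(BJ)/def2-SVP raises the barrier, counted from the minimum at the reactant end of the path, by 9.1 kcal/mol, both in electronic energy in the gas phase.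

Then the barriers themselves, in the same order of levels: the barrier in electronic energy above the minimum at the reactant end of the path in the gas phase, always with the saddle point and the minima on both sides as optimised at B3LYP-D3(BJ)/def2-SVP, comes to 72.2 kcal/mol at B3LYP-D3(BJ)/def2-SVP, 72.1 kcal/mol at B3LYP/def2-SVP, 82.8 kcal/mol at M06-2X/def2-TZVP and 81.4 kcal/mol at ωB97M-V/def2-TZVP.

Reaction energies get a paragraph of their own. How does the product pair stand against the reactant minimum? The geometry's own level yields a reaction energy of 35.9 kcal/mol in electronic energy between the minima at the two ends of the path at B3LYP-D3(BJ)/def2-SVP in the gas phase. With the dispersion term left out, the calculation finds a reaction energy of 33.4 kcal/mol in electronic energy between the minima at the two ends of the path at B3LYP/def2-SVP//B3LYP-D3(BJ)/def2-SVP in the gas phase. The third entry is a reaction energy of 40.4 kcal/mol in electronic energy between the minima at the two ends of the path at M06-2X/def2-TZVP//B3LYP-D3(BJ)/def2-SVP in the gas phase. The fourth entry is a reaction energy of 40.5 kcal/mol in electronic energy between the minima at the two ends of the path at ωB97M-V/def2-TZVP//B3LYP-D3(BJ)/def2-SVP in the gas phase.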